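The bonds that change can be read off the drawing `COC(=O)[C:5]1=[CH:4][CH:6]=[CH:2]C1.FC(F)(F)[CH:8]=[O:7]>>COC(=O)[C@@:5]12C[C@@H:2]([CH:6]=[CH:4]1)[C@H:8](C(F)(F)F)[O:7]2`: two new bonds form, C2-C8 and C5-O7. A five-membered ring diene carrying a methyl ester group meets an aldehyde bearing a trifluoromethyl group, and the product is a bicycle with an oxygen bridge. At the reactant end of the path the two partners lie side by side in one complex.

Atom by atom, the IAO charge, at B3LYP-D3(BJ)/def2-SVP, in e at the reactant end of the path, then at the transition state, then at the product end: C2 -0.13, -0.13, -0.12; C6 -0.16, -0.08, -0.14; C4 -0.12, -0.13, -0.15; C5 -0.04, 0.09, 0.17; C8 0.22, 0.10, 0.04; O7 -0.33, -0.47, -0.40.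

O7 is the carbonyl oxygen of the aldehyde, and in the product it is the ether oxygen of the bridge; on the way to the transition state O7 has become more negative by 0.14 e: the largest such shift among the labelled atoms. C5 is the ring carbon of the diene that holds the ester group, and it ends up bonded to O7; on the way to the transition state C5 has become more positive by 0.13 e: the largest such shift among the labelled atoms.

Bond by bond, the Wiberg order (IAO basis, at B3LYP-D3(BJ)/def2-SVP) at the reactant end of the path, the transition state, the product end: C2-C8 0.02, 0.53, 0.95; C5-O7 0.01, 0.27, 0.89; C6-C4 1.16, 1.47, 1.90; C2-C6 1.75, 1.30, 1.01; C4-C5 1.69, 1.39, 0.99; C8-O7 1.95, 1.41, 0.97.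

C2-C8 joins the unsubstituted end of the diene to the aldehyde carbon, the one next to the trifluoromethyl group, while C5-O7 joins the ester-bearing carbon to the oxygen. In the computed bond orders, of the bonds that form or break, C2-C8, which forms, has come furthest at the transition state, 55% of its change in bond order, and C5-O7, which forms, least, 30%. Over the bonds that form or break (C2-C8 and C5-O7), and not over those that only change their order, the synchronicity at the transition state comes to 0.71; at 1 all of them would have gone through the same share of their change in bond order.

Reactant end of the path, transition state, product end: in that order, the sum of the Wiberg orders of the changing bonds that end at one atom: O7 (C5-O7 and C8-O7): 1.96, 1.68, 1.86, the transition state's the lowest of the three; C5 (C5-O7 and C4-C5): 1.70, 1.66, 1.88, the transition state's neither the lowest nor the highest of the three by as much as 0.10.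

For the exo approach through a ring of six reacting atoms, with the diene s-cis, the calculation gives a 15.5 kcal/mol barrier in electronic energy above the separated molecules at ωB97M-V/def2-TZVP//B3LYP-D3(BJ)/def2-SVP in the gas phase.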